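Three bonds are at stake in `C[N+:1](C)([CH2:4][CH3:7])[CH-:9]c1ccco1>>[CH2:7]=[CH2:4].C[N:1](C)[CH2:9]c1ccco1`: H7-C9 has to form, while H7-C7 and C4-N1 have to break. What do the structures demand of these atoms? C9 carries the formal negative charge and bears the furan ring. It stands on N1, which carries the formal positive charge and holds two methyl groups and the ethyl chain through C4. H7 sits on C7, the terminal carbon of that chain, so it has to pass from C7 to C9. With C4-N1 gone, N1 is neutral, and C7-C4 rises to a double bond in the ethene that leaves.

As drawn, from left to right, this step is an alpha',beta elimination of a free ammonium ylide over five centres, the ylide carbon taking the beta hydrogen, giving an alkene and a tertiary amine.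

The saddle point and the minima on both sides were optimised at B3LYP-D3(BJ)/def2-SVP, and the other two levels are single points on those geometries. A sceptic asks two things of this saddle point. How high does it stand above the ylide at each level? And how many kilocalories separate each single point from the level of the geometry? Unless something else is named, an energy here is an electronic energy at B3LYP-D3(BJ)/def2-SVP in the gas phase, and a barrier is counted from the reactant at its lowest located minimum.

For the level of the geometry, the calculation gives a barrier of 10.0 kcal/mol in electronic energy above the reactant at its lowest located minimum at B3LYP-D3(BJ)/def2-SVP in the gas phase. Is that figure tied to its level? The next single point brings a barrier of 18.7 kcal/mol in electronic energy above the reactant at its lowest located minimum at M06-2X/6-31G(d)//B3LYP-D3(BJ)/def2-SVP in the gas phase. A further single point, with a different basis set and a different method, brings a barrier of 17.2 kcal/mol in electronic energy above the reactant at its lowest located minimum at ωB97X-D/def2-SVP//B3LYP-D3(BJ)/def2-SVP in the gas phase.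

What of the two ends of the step, the ylide on one side and ethene with the amine on the other? The calculation arrives at a -23.5 kcal/mol reaction energy in electronic energy between the separate, relaxed molecules of the two sides at B3LYP-D3(BJ)/def2-SVP in the gas phase. The next single point yields a -23.0 kcal/mol reaction energy in electronic energy between the separate, relaxed molecules of the two sides at M06-2X/6-31G(d)//B3LYP-D3(BJ)/def2-SVP in the gas phase. The remaining one yields a -23.5 kcal/mol reaction energy in electronic energy between the separate, relaxed molecules of the two sides at ωB97X-D/def2-SVP//B3LYP-D3(BJ)/def2-SVP in the gas phase.

Back to the saddle point, and to the size and direction of each shift in its barrier. Set against B3LYP-D3(BJ)/def2-SVP, M06-2X/6-31G(d)//B3LYP-D3(BJ)/def2-SVP raises the barrier, counted from the reactant at its lowest located minimum, by 8.7 kcal/mol, both in electronic energy in the gas phase. For the remaining level, set against B3LYP-D3(BJ)/def2-SVP, ωB97X-D/def2-SVP//B3LYP-D3(BJ)/def2-SVP raises the barrier, counted from the reactant at its lowest located minimum, by 7.2 kcal/mol, both in electronic energy in the gas phase.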